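Here is today's board, and these structures are all the forecaster had: `NC(=S)N/N=C/[C@@H](O)[C@H]([C@H](O)CO)[OH:4].CC(C)[C:7](=O)[n+:5]1ccc(N2CCCC2)cc1.CC(=O)[O-:3]>>CC(C)[C:7](=O)[O:4][C@H]([C@H](O)/C=N/NC(N)=S)[C@H](O)CO.CC(=O)[OH:3].c1c[n:5]ccc1N1CCCC1`.

The forecaster thought that the carbonyl at C7 would be highly electrophilic. It reasoned that the pyrrolidine ring should stabilise the cation and make it less reactive than a simple acylpyridinium.

What can you read off the drawing yourself? In kind, the step is an acyl transfer from an acyl pyridinium ion to an alcohol, with a carboxylate taking the proton. In the isobutyryl pyrrolidinopyridinium, C7 is bonded to the ring nitrogen N5, which carries the formal positive charge. A five-membered pyrrolidine ring stands on the six-membered pyridinium ring. In the substrate, O4 is a hydroxyl oxygen bearing H4, and the chain has several other hydroxyl groups. O3 is an oxygen of the acetate, with the formal negative charge. Two bonds form, O4-C7 and H4-O3. Two bonds break, C7-N5 and O4-H4.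

How high should the barrier be? The forecaster reasoned that the isopropyl group at C7 would raise it somewhat. It expected the substituted carbons flanking O4 to raise it as well. The forecaster pictured the reactants in the gas phase as a tight ion pair. It reasoned that part of that electrostatic stabilisation would have to be given up. The forecaster thought that the neighbouring hydroxyl groups and the thiosemicarbazone could cushion the developing charge. It expected charge neutralisation to favour the step. The forecaster concluded with one figure for the barrier.

What about the proton? The forecaster reasoned that in the gas phase acetate would be a much stronger base than the hydroxyl oxygen would be an acid. It expected H4 to lie mostly on O3 at the saddle. The H4-O3 bond should then be only slightly longer than a normal hydroxyl bond.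

And the other side of C7? The forecaster thought that the pyridine would be a good leaving group. It assumed that the tetrahedral adduct would be barely stable. It concluded that C7-N5 should be well stretched beyond its length in the reactants.

Now you turn to the calculation. The energies and coordinates come from the neural network potential OrbMol v2. The potential was built to copy ωB97M-V/def2-TZVPD. A small network trained on like steps at the potential's target DFT level corrected each electronic energy. Gas-phase electronic energy is meant, counted from the starting minimum; at the start of the path the molecules form one complex.

How high is the step? The calculation shows a barrier that comes to 8.3 kcal/mol. The blind forecast of 11.0 kcal/mol for the barrier proved 2.7 kcal/mol too high. Across the whole step you get a -22.1 kcal/mol reaction energy between the minima at either end, the products lying together as one complex. The barrier counts from one conformer and arrangement of the partners, and a lower one is not ruled out.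

What do the four bonds look like at the saddle point? Take O4-C7 for a start. The transition state shows O4-C7 of length 2.21 Å at the transition state, and the product has O4-C7 measuring 1.38 Å at the path's end.

Now H4, which O4 holds in the reactant and O3 holds in the product. The reactant has O4-H4 of length 1.01 Å at the reactant end of the path, and the product has H4-O3 at 0.98 Å at the path's end. The optimised transition state shows O4-H4 measuring 1.33 Å at the saddle and an H4-O3 distance of 1.12 Å at the transition state. The forecast of 1.10 Å for H4-O3 was 0.02 Å too short.

How far has each bond changed? The Wiberg bond orders are those of GFN2-xTB. The saddle point carries O4-C7 with a bond order of 0.20 at the saddle point, O4-H4 with a bond order of 0.28 and H4-O3 with a bond order of 0.56.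

And the bond to the ring nitrogen? The same saddle point carries C7-N5 with a bond order of 0.86. In the reactant you find a C7-N5 distance of 1.48 Å at the start of the path, and the transition state has C7-N5 of length 1.51 Å in the transition structure. The guess of 1.80 Å for C7-N5 came out 0.29 Å too long. The electronic energies hold no zero-point energy, and a hydrogen moves in this step. Not drawn is a hydrogen bond at the start and at the transition state, from a hydroxyl hydrogen of the substrate to O3. The path ends with the pyridine off the carbon, and a shallow adduct in between cannot be ruled out at the reference level.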